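`CC(C)/[CH:3]=[S+:7]/[O-:2].C/[CH:6]=[CH:9]/c1ccoc1`

Look first at what sits on the reacting atoms. In the sulfine, C3 carries an isopropyl group and is bonded to S7, which bears the oxygen O2; in the alkene, C6 carries a methyl group and C9 a furyl ring. Here is the step as drawn: `CC(C)/[CH:3]=[S+:7]/[O-:2].C/[CH:6]=[CH:9]/c1ccoc1>>CC(C)[C@@H:3]1[S:7][O:2][C@@H:6](C)[C@@H:9]1c1ccoc1`.

The step drawn here, read from left to right, is a 1,3-dipolar cycloaddition of a sulfine (a thiocarbonyl oxide) to an alkene.

What changes, you ask? Two bonds form, C3-C9 and O2-C6, and they close a ring of five atoms. C9-C6 drops to a single bond, and so does C3-S7.

How high should the climb be? The forecaster reasoned that substituents at the reacting termini should raise the barrier. It thought that neither face of the trans alkene would be unencumbered. The forecaster expected the furyl and methyl groups to make the alkene electron-rich and the sulfine to act as a modest acceptor. It expected that pairing to help only moderately.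

And the energy of the whole step? The forecaster reasoned that two pi bonds would become two sigma bonds. It expected the weak sulfur-oxygen bond of the ring to give part of that gain back. It expected the loss of the sulfine's charge separation to cost energy as well. It guessed a downhill step less steep than in all-carbon cases.

Now fix the convention: Barriers are counted from the separated molecules; unless something else is named they are given in electronic energy, in the gas phase, at ωB97M-V/def2-TZVP//B3LYP-D3(BJ)/def2-SVP. For this saddle point the calculation gives a barrier of 16.8 kcal/mol in electronic energy above the separated molecules at ωB97M-V/def2-TZVP//B3LYP-D3(BJ)/def2-SVP in the gas phase. The blind forecast of 19.0 kcal/mol for the barrier in electronic energy above the separated molecules at ωB97M-V/def2-TZVP//B3LYP-D3(BJ)/def2-SVP in the gas phase was 2.2 kcal/mol too high.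

What does the bare electronic energy leave out? Zero-point energy is the vibrational energy that a molecule keeps even at absolute zero. With that term included, you have a barrier of 18.1 kcal/mol in electronic energy with zero-point energy above the separated molecules at ωB97M-V/def2-TZVP//B3LYP-D3(BJ)/def2-SVP in the gas phase. Enthalpy is the next kind, and it comes to a barrier of 17.5 kcal/mol in enthalpy above the separated molecules at ωB97M-V/def2-TZVP//B3LYP-D3(BJ)/def2-SVP in the gas phase.

What about free energy? The harmonic treatment yields a barrier of 31.9 kcal/mol in free energy (harmonic, 1 atm) above the separated molecules at ωB97M-V/def2-TZVP//B3LYP-D3(BJ)/def2-SVP in the gas phase. Going from electronic energy to free energy (harmonic, 1 atm) at B3LYP-D3(BJ)/def2-SVP in the gas phase raises the barrier, counted from the separated molecules, by 15.2 kcal/mol. Treat the low modes after Grimme and you get a barrier of 32.6 kcal/mol in free energy (low modes after Grimme, 1 atm) above the separated molecules at ωB97M-V/def2-TZVP//B3LYP-D3(BJ)/def2-SVP in the gas phase. Change the standard state, and the harmonic treatment comes to a barrier of 30.0 kcal/mol in free energy (harmonic, 1 M) above the separated molecules at ωB97M-V/def2-TZVP//B3LYP-D3(BJ)/def2-SVP in the gas phase. The low modes after Grimme then give a barrier of 30.7 kcal/mol in free energy (low modes after Grimme, 1 M) above the separated molecules at ωB97M-V/def2-TZVP//B3LYP-D3(BJ)/def2-SVP in the gas phase.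

Where does the step lead? The path has a reaction energy in electronic energy between the minima at the two ends of the path at ωB97M-V/def2-TZVP//B3LYP-D3(BJ)/def2-SVP in the gas phase that comes to -26.0 kcal/mol. The path also shows a reaction energy in electronic energy between the minima at the two ends of the path at B3LYP-D3(BJ)/def2-SVP in the gas phase that comes to -29.5 kcal/mol. The two sides show a reaction energy in electronic energy between the separate, relaxed molecules of the two sides at ωB97M-V/def2-TZVP//B3LYP-D3(BJ)/def2-SVP in the gas phase that comes to -35.0 kcal/mol. The blind forecast of -22.0 kcal/mol for the reaction energy in electronic energy between the separate, relaxed molecules of the two sides at ωB97M-V/def2-TZVP//B3LYP-D3(BJ)/def2-SVP in the gas phase was 13.0 kcal/mol too high.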